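In `[CH2:7]=[NH+:3][CH2-:2].COC(=O)C[C:6]#[C:1]C>>COC(=O)C[C:6]1=[C:1](C)[CH2:7][NH:3][CH2:2]1` the alkyne carbons C1 and C6 meet the two carbon ends of `[CH2:7]=[NH+:3][CH2-:2]`: C7-C1 forms, C2-C6 forms, and a ring of five atoms closes through N3. C1 carries a methyl group in both alkynes, and the variation lies on C6, an atom of a forming bond. The (methoxycarbonyl)methyl member, `C[C:1]#[C:6]CC(=O)OC`, has a methylene carbon on C6, and the ester group stands beyond it. The pentafluorophenyl member, `C[C:1]#[C:6]c1c(F)c(F)c(F)c(F)c1F`, has the fluorinated ring bonded directly to C6.

From these structures one would expect the dipole to supply electrons to the alkyne, and the forecaster reasoned that the barrier would depend mainly on how low the empty orbital of the alkyne would lie. The forecaster judged that the methylene carbon would insulate the ester group from the triple bond, and it expected a weak inductive pull and a high empty orbital there. The forecaster reasoned that five fluorines on a ring conjugated with the triple bond would pull that orbital down considerably. It reasoned that the conjugation given up from the starting alkyne would trim this acceleration without cancelling it. The forecaster concluded that the pentafluorophenyl member would have the lower barrier, and it guessed a definite size for the gap.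

Unless something else is named, barriers are counted from the complex of the two partners and given in electronic energy, in the gas phase, at ωB97M-V/def2-TZVP//B3LYP-D3(BJ)/def2-SVP. On the direction of the effect, the blind forecast that the pentafluorophenyl member would have the lower barrier holds: the barrier in electronic energy above the complex of the two partners at ωB97M-V/def2-TZVP//B3LYP-D3(BJ)/def2-SVP in the gas phase for the (methoxycarbonyl)methyl member, 12.6 kcal/mol, is higher than that for the pentafluorophenyl member, 4.3 kcal/mol. The blind forecast of 3.0 kcal/mol for the gap by which the pentafluorophenyl member would lie below the other, both barriers taken in electronic energy above the complex of the two partners at ωB97M-V/def2-TZVP//B3LYP-D3(BJ)/def2-SVP in the gas phase, came out 5.3 kcal/mol too small. In the calculation, the barrier in electronic energy above the complex of the two partners at ωB97M-V/def2-TZVP//B3LYP-D3(BJ)/def2-SVP in the gas phase of the (methoxycarbonyl)methyl member lies 8.3 kcal/mol above that of the pentafluorophenyl member.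

What do the two transition states look like? By bond order is meant the Wiberg bond order in the IAO basis, by charge the IAO charge, at B3LYP-D3(BJ)/def2-SVP. The transition state is early in both members. The bond to ask about at the outset is C2-C6, which ends on the carbon that carries the varied group. C2-C6 at the transition state of the pentafluorophenyl member, 2.64 Å, is longer than that bond at the transition state of the (methoxycarbonyl)methyl member, 2.53 Å. The other new bond, C7-C1, ends on the carbon that carries the methyl group in both members. C7-C1 at the transition state of the (methoxycarbonyl)methyl member, 2.52 Å, is longer than that bond at the transition state of the pentafluorophenyl member, 2.42 Å. Within the (methoxycarbonyl)methyl member, C7-C1 at the transition state of the (methoxycarbonyl)methyl member, 2.52 Å, and C2-C6, 2.53 Å, are about the same, and at the transition state of the (methoxycarbonyl)methyl member, C7-C1 and C2-C6 are about equally far along. Within the pentafluorophenyl member, C2-C6 at the transition state of the pentafluorophenyl member, 2.64 Å, is longer than C7-C1, 2.42 Å.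

At the end of the path stand the products `COC(=O)CC1=C(C)CNC1` and `CC1=C(c2c(F)c(F)c(F)c(F)c2F)CNC1`. For these products, the reaction energy in electronic energy between the minima at the two ends of the path at ωB97M-V/def2-TZVP//B3LYP-D3(BJ)/def2-SVP in the gas phase for the pentafluorophenyl member, -83.1 kcal/mol, is lower than that for the (methoxycarbonyl)methyl member, -76.4 kcal/mol.

Now the charges on the reacting atoms. Among them, the two members are about the same in the charge on C7 and the charge on C6, all at the transition state. The optimised structures carry C2 with a charge of -0.31 e at the transition state of the (methoxycarbonyl)methyl member and C2 with a charge of -0.29 e at the transition state of the pentafluorophenyl member. On the alkyne carbon that holds the methyl group, the charge on C1 at the transition state of the (methoxycarbonyl)methyl member, -0.06 e, is more negative than that at the transition state of the pentafluorophenyl member, -0.02 e.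

How does the charge on C1 stand beside the barrier in this pair?

In this pair the lower barrier in electronic energy above the complex of the two partners at ωB97M-V/def2-TZVP//B3LYP-D3(BJ)/def2-SVP in the gas phase goes with the less negative charge on C1 at the transition state.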